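`N[N:7](C[C:4](O)=[O:9])[CH:2]=O`

Look at the ring of atoms in which the bonds change: N7, C2, O9 and C4, a ring of four reacting atoms at the saddle point. Write the step out as `N[N:7](C[C:4](O)=[O:9])[CH:2]=O>>N[N:7]1C[C@@:4]1(O)[O:9][CH:2]=O` and read it slowly with me.

What do you see in the reactant `N[N:7](C[C:4](O)=[O:9])[CH:2]=O`? N7 carries an amino group, the formyl carbon C2 and a methylene group, and that methylene group leads on to the acid carbon C4. C4 holds a hydroxyl group and the doubly bonded O9.

What has to happen? N7-C2 breaks. The formyl carbon finds a new partner, and C2-O9 forms. N7-C4 forms too. C4-O9 drops to a single bond.

What does that leave you with? In the product `N[N:7]1C[C@@:4]1(O)[O:9][CH:2]=O`, N7, the methylene carbon and C4 make a three-membered ring as drawn, and C4 now bears the hydroxyl group and a formyloxy group through O9.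

Where were the structures found? The saddle point and the minima on both sides of it were optimised at B3LYP-D3(BJ)/def2-SVP in the gas phase, and each other level is a single point on those geometries.

Now you need a convention for the energies, and here it is: barriers are counted from the minimum at the reactant end of the path; unless something else is named they are given in electronic energy, in the gas phase, at B3LYP-D3(BJ)/def2-SVP.

Two questions are open. How far does the barrier move when the dispersion term is taken away? How far does it move when you go over to M06-2X/def2-TZVP?

Take the dispersion term to start with: at B3LYP-D3(BJ)/def2-SVP, in electronic energy, the D3(BJ) dispersion term moves the barrier, counted from the minimum at the reactant end of the path, by 0.2 kcal/mol, which counts as about the same.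

Then the other level, where the calculation finds that in electronic energy in the gas phase, the change from B3LYP-D3(BJ)/def2-SVP to M06-2X/def2-TZVP//B3LYP-D3(BJ)/def2-SVP lowers the barrier, counted from the minimum at the reactant end of the path, by 3.3 kcal/mol.

And how high is the climb itself at each of the three? Here are the barriers in that order of levels: with the saddle point and the minima on both sides kept as optimised at B3LYP-D3(BJ)/def2-SVP, the barrier in electronic energy above the minimum at the reactant end of the path in the gas phase comes to 75.0 kcal/mol at B3LYP-D3(BJ)/def2-SVP, 75.2 kcal/mol at B3LYP/def2-SVP and 71.7 kcal/mol at M06-2X/def2-TZVP.

What about the two ends of the path? At the geometry's own level you get a reaction energy in electronic energy between the minima at the two ends of the path at B3LYP-D3(BJ)/def2-SVP in the gas phase that comes to 45.6 kcal/mol.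

With the dispersion term left out, the same difference appears as a reaction energy in electronic energy between the minima at the two ends of the path at B3LYP/def2-SVP//B3LYP-D3(BJ)/def2-SVP in the gas phase that comes to 45.4 kcal/mol.

The third level returns a reaction energy in electronic energy between the minima at the two ends of the path at M06-2X/def2-TZVP//B3LYP-D3(BJ)/def2-SVP in the gas phase that comes to 39.9 kcal/mol.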